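Two bonds have to change in `c1c[c:2]([N+:1]#[C-:4])co1>>c1c[c:2]([C:4]#[N:1])co1`: C2-C4 forms and C2-N1 breaks. The step drawn here, read from left to right, is a rearrangement of an isocyanide to a nitrile.

The starting material, `[C-:4]#[N+:1][c:2]1ccoc1`, is a furan: a five-membered ring of four carbons and one oxygen. C2 is one of those ring carbons, and it is the point of attachment. Both of its ring neighbours are carbon; one of them is bonded to the ring oxygen, and the other is bonded to the fourth ring carbon. The three ring carbons other than C2 each carry one hydrogen. C2 carries none, and its third bond goes to the substituent.

That substituent is an isocyano group of two atoms. N1 is the atom on the ring side: it is bonded to C2, joined to C4 by a triple bond, and carries a formal positive charge. C4 is the end atom: it is bonded to N1 alone, carries a formal negative charge and has no hydrogen. The two formal charges cancel, and the molecule as a whole is neutral.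

One molecule stands on each side of the arrow, and each holds five carbons, one nitrogen, one oxygen and three hydrogens. The ring oxygen and the three ring hydrogens are drawn unchanged, and N1 and C4 are joined by a triple bond on both sides.

In the product, `[N:1]#[C:4][c:2]1ccoc1`, the new C2-C4 bond ties the ring to carbon. C4 now bears C2 and N1, N1 is the end atom with C4 as its one partner, and the formal charges are gone: C2 carries a cyano group.

In this class one molecule passes through the saddle point; level, geometries and harmonic frequencies: B3LYP-D3(BJ)/def2-SVP, gas phase; both barriers count from the reactant at its lowest located minimum. The energy that vibrations keep at absolute zero, the zero-point energy, differs between starting point and saddle point: that difference is added. 41.6 kcal/mol in electronic energy, 40.0 kcal/mol with zero-point energy: a correction of -1.6 kcal/mol. In the 192 reactions counted for this class the median correction is -1.6 kcal/mol, four in five from -1.8 kcal/mol to -1.6 kcal/mol. What to try on a further reaction of the class: take off 1.6 kcal/mol, allow a margin of 0.2 kcal/mol; at least four cases in five stayed inside that. Here: 41.6 kcal/mol less 1.6 kcal/mol leaves 40.0 kcal/mol, against 40.0 kcal/mol computed: 0.0 kcal/mol apart, inside the margin.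

How often such an estimate holds was counted on some computed cases of the class; for further cases it may hold less often.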